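Start at the reactant end of the path, where the molecule is one open chain and every bond stands as drawn: `CO/[CH:2]=[CH:3]/CCC/[CH:5]=[CH:6]/[C:9](C(F)(F)F)=[CH2:4]`. The whole step, with the same labels, is `CO/[CH:2]=[CH:3]/CCC/[CH:5]=[CH:6]/[C:9](C(F)(F)F)=[CH2:4]>>CO[C@@H:2]1[CH2:4][C:9](C(F)(F)F)=[CH:6][C@@H:5]2CCC[C@H:3]21`. As drawn, from left to right, this step is an intramolecular Diels-Alder reaction.

Walk along the chain from the methoxy end. The methoxy group sits on C2, and C2-C3 is a double bond. Three methylene groups then link C3 to C5. C6-C5 and C4-C9 are double bonds, joined by the single bond C9-C6. The trifluoromethyl group sits on C9, and C4 is a bare methylene end. Two bonds form in this step, C4-C2 and C5-C3. On the way C2-C3, C6-C5 and C4-C9 each drop to a single bond, and C9-C6 rises to a double bond. The drawn product has a six-membered ring fused to a five-membered ring, and the trifluoromethyl group now sits on a ring double bond. The calculated transition state has a trans ring fusion at C5-C3.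

For what comes next, unless something else is named, an energy here is an electronic energy at B3LYP-D3(BJ)/def2-SVP in the gas phase, and a barrier is counted from the minimum at the reactant end of the path. Also, the bond orders are of Wiberg's kind, in the IAO basis.

Take the two new bonds by name. How long are C4-C2 and C5-C3 at a point on the climb? 24% into the stretch of the path in which the bonds change, the electronic energy at B3LYP-D3(BJ)/def2-SVP in the gas phase stands at 21.7 kcal/mol above the minimum at the reactant end of the path; C4-C2 is 2.47 Å long (bond order 0.15), C5-C3 is 2.36 Å long (0.17).

Where does the transition state lie? The transition state lies at 43% of the stretch of the path in which the bonds change. Judged by how far the bond changes have come, the transition state is early. The climb to that saddle point comes out as a barrier of 25.9 kcal/mol in electronic energy above the minimum at the reactant end of the path at B3LYP-D3(BJ)/def2-SVP in the gas phase. Beside it stands a barrier of 30.7 kcal/mol in electronic energy above the minimum at the reactant end of the path at ωB97M-V/def2-TZVP//B3LYP-D3(BJ)/def2-SVP in the gas phase.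

Along the path the bonds change in one stage. Do C4-C2 and C5-C3 change together, or one after the other? Along the path C5-C3 and C4-C2 change together. Counted bond by bond, C5-C3 reaches half of its change at 51% of the stretch of the path in which the bonds change, and C4-C2 reaches half of its change at 52% of that stretch.

C4-C2 and C5-C3 are the bonds to read once again. 73% into the stretch of the path in which the bonds change, the electronic energy at B3LYP-D3(BJ)/def2-SVP in the gas phase stands at 9.9 kcal/mol above the minimum at the reactant end of the path; C4-C2 is 1.94 Å long (bond order 0.76), C5-C3 is 1.87 Å long (0.78). The point at 73% of that stretch is not the path's end: its energy stands 40.4 kcal/mol above the minimum at the product end of the path. The step has a -30.5 kcal/mol reaction energy in electronic energy between the minima at the two ends of the path at B3LYP-D3(BJ)/def2-SVP in the gas phase.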